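The forecaster reasoned on first sight that the trifluoroacetyl group would be a strong electron acceptor on the ring double bond. Let us put the whole step on the board and read it slowly: `Br/[CH:9]=[CH:4]/[CH:2]=[CH2:5].O=C(C(F)(F)F)[C:1]1=[CH:8]CCC1>>O=C(C(F)(F)F)[C@:1]12CCC[C@H:8]1[CH2:5][CH:2]=[CH:4][C@@H:9]2Br`. As drawn, from left to right, this step is a Diels-Alder reaction. The group on the reacting carbon of the ring sits under the diene's two inner atoms, and the ring that holds the reacting double bond points away from them. Partner A is `[CH2:5]=[CH:2]/[CH:4]=[CH:9]/Br`, which bears C2, C4, C5 and C9, and partner B is `O=C([C:1]1=[CH:8]CCC1)C(F)(F)F`, which bears C1 and C8.

Now we read the drawing, atom by atom. C9 carries the bromine, and C5 is the plain methylene end of the chain. C1 carries the trifluoroacetyl group, C8 is the other carbon of the ring double bond, and both sit in a five-membered ring. Two bonds form, C5-C8 and C9-C1. Along the chain, C5-C2 and C4-C9 each drop to a single bond, and C2-C4 rises to a double bond. In the ring, C8-C1 drops to a single bond, and C1 ends up with four carbon neighbours.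

The forecaster reasoned that C8, the beta carbon of the enone, would be the more electrophilic site. It expected the plain end C5 to reach that carbon readily, so C5-C8 should be well along at the transition state. The forecaster judged the pairing of C9 with C1 to be less favourable electronically. It argued that a bromine-bearing carbon would have to meet a carbon becoming quaternary beside the trifluoroacetyl group. So C9-C1 should trail a long way behind, with a distance clearly beyond that of C5-C8. For the barrier, the forecaster reasoned that the acceptor should lower the cost. It reasoned too that the trisubstituted ring alkene and the halogen on the diene terminus would raise that cost again. The forecaster concluded that long bonds and one hardly formed bond would place the transition state early on the path.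

Now we turn to the calculation, and to the two distances across the gap. The optimised saddle point has C5-C8 at 2.00 Å at the transition state. The forecast of 2.05 Å for C5-C8 turned out 0.05 Å too long, which counts as a hit. On the other side of the ring-to-be stands C9-C1 at 2.85 Å. The forecast of 2.60 Å for C9-C1 turned out 0.25 Å too short. For scale, the finished molecule has C5-C8 at 1.55 Å at the product end of the path and C9-C1 at 1.56 Å.

How high is the climb to that saddle point? Before any energy goes on the board, we fix our convention: unless something else is named, barriers are counted from the separated molecules and given in electronic energy, in the gas phase, at ωB97M-V/def2-TZVP//B3LYP-D3(BJ)/def2-SVP. The calculation gives a 15.7 kcal/mol barrier in electronic energy above the separated molecules at ωB97M-V/def2-TZVP//B3LYP-D3(BJ)/def2-SVP in the gas phase. The blind forecast of 19.0 kcal/mol for the barrier in electronic energy above the separated molecules at ωB97M-V/def2-TZVP//B3LYP-D3(BJ)/def2-SVP in the gas phase turned out 3.3 kcal/mol too high. For the step as a whole we then write down a -40.7 kcal/mol reaction energy in electronic energy between the separate, relaxed molecules of the two sides at ωB97M-V/def2-TZVP//B3LYP-D3(BJ)/def2-SVP in the gas phase.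

Next we take the frontier orbitals of each molecule in turn. Partner A offers the HOMO of partner A at -6.5 eV at B3LYP-D3(BJ)/def2-SVP and the LUMO of partner A at -1.3 eV at B3LYP-D3(BJ)/def2-SVP. Partner B offers the HOMO of partner B at -7.4 eV at B3LYP-D3(BJ)/def2-SVP and the LUMO of partner B at -2.3 eV at B3LYP-D3(BJ)/def2-SVP. Across the pair, the gap from the HOMO of partner A to the LUMO of partner B at B3LYP-D3(BJ)/def2-SVP, 4.1 eV, is smaller than the gap from the HOMO of partner B to the LUMO of partner A at B3LYP-D3(BJ)/def2-SVP, 6.1 eV.

Then come the electrons and the bonds at the saddle point. By bond order is meant the Wiberg bond order in the IAO basis, by charge the IAO charge, at B3LYP-D3(BJ)/def2-SVP. Partner A has given up 0.15 e of charge at the transition state, and partner B has taken up 0.15 e of charge at the transition state. In the chain we read a C2-C4 bond order of 1.29 at the transition state, a C5-C2 bond order of 1.42 and a C4-C9 bond order of 1.62. On the ring side stands a C8-C1 bond order of 1.34.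

How far have the two new bonds come? C5-C8 has covered 50% of the way to its product bond order, and C9-C1 has covered 12% of the way to its product bond order. Along the path C9-C1 lags behind C5-C8, and the path runs in two stages through a single transition state, with no minimum between them. On average the two forming bonds stand at 31% of their change in bond order at the transition state. The blind forecast that the transition state would be early holds: this is an early transition state.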